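The bonds to break in `C[C@H]1[C@H]([N+](=O)[O-])[C@@H:1]2[CH:4]=[CH:5][C@H:7]1[C:3](=O)[O:6]2>>O=[C:3]=[O:6].C[C@H]1[C@H]([N+](=O)[O-])[CH:1]=[CH:4][CH:5]=[CH:7]1` are C7-C3 and C1-O6, and no atoms that stand unbonded on the left end up bonded on the right. C3 and O6 leave with the carbonyl oxygen as carbon dioxide, and O6-C3 rises to a double bond. In the ring that stays behind, C4-C1 and C7-C5 each rise to a double bond, and C5-C4 drops to a single bond. The nitro group, on the carbon next to C1, and the methyl group, on the carbon next to C7, stay where they are. What remains is a six-membered carbon ring. The step drawn here, read from left to right, is a retro-Diels-Alder loss of carbon dioxide from the bicyclic adduct of a 2-pyrone and an alkene.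

Anyone planning around this step has three plain questions. How high is the climb to the saddle point? What does the whole step release? How far apart do the numbers sit from one level to the next?

The saddle point and the minima on both sides were optimised once, at B3LYP-D3(BJ)/def2-SVP in gas phase, and every other level here is a single point on those structures. Energies are given in electronic energy at B3LYP-D3(BJ)/def2-SVP in the gas phase, unless something else is named, and a barrier is counted from the reactant at its lowest located minimum. For the geometry's own level the calculation finds a barrier above the reactant at its lowest located minimum, in electronic energy at B3LYP-D3(BJ)/def2-SVP in the gas phase that comes to 32.1 kcal/mol. The whole step comes out with a reaction energy between the separate, relaxed molecules of the two sides, in electronic energy at B3LYP-D3(BJ)/def2-SVP in the gas phase that comes to -3.7 kcal/mol.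

Start with the levels whose names stay nearest to that one. One single point places the saddle point at a barrier above the reactant at its lowest located minimum, in electronic energy at B3LYP/6-31G(d)//B3LYP-D3(BJ)/def2-SVP in the gas phase that comes to 31.8 kcal/mol. For the two sides of the step, this single point has a reaction energy between the separate, relaxed molecules of the two sides, in electronic energy at B3LYP/6-31G(d)//B3LYP-D3(BJ)/def2-SVP in the gas phase that comes to -8.6 kcal/mol. Going from B3LYP-D3(BJ)/def2-SVP to B3LYP/6-31G(d)//B3LYP-D3(BJ)/def2-SVP, in electronic energy in the gas phase, moves the barrier, counted from the reactant at its lowest located minimum, by 0.3 kcal/mol, which counts as about the same.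

Now only the basis set changes. The climb comes out as a barrier above the reactant at its lowest located minimum, in electronic energy at B3LYP-D3(BJ)/def2-TZVP//B3LYP-D3(BJ)/def2-SVP in the gas phase that comes to 29.7 kcal/mol. For the whole step this single point has a reaction energy between the separate, relaxed molecules of the two sides, in electronic energy at B3LYP-D3(BJ)/def2-TZVP//B3LYP-D3(BJ)/def2-SVP in the gas phase that comes to -10.3 kcal/mol. Going from B3LYP-D3(BJ)/def2-SVP to B3LYP-D3(BJ)/def2-TZVP//B3LYP-D3(BJ)/def2-SVP, in electronic energy in the gas phase, lowers the barrier, counted from the reactant at its lowest located minimum, by 2.4 kcal/mol.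

Another functional comes next, in two basis sets. One of the pair places the saddle point at a barrier above the reactant at its lowest located minimum, in electronic energy at ωB97X-D/6-311+G(d,p)//B3LYP-D3(BJ)/def2-SVP in the gas phase that comes to 36.7 kcal/mol. Its figure for the whole step is a reaction energy between the separate, relaxed molecules of the two sides, in electronic energy at ωB97X-D/6-311+G(d,p)//B3LYP-D3(BJ)/def2-SVP in the gas phase that comes to -5.3 kcal/mol. Going from B3LYP-D3(BJ)/def2-SVP to ωB97X-D/6-311+G(d,p)//B3LYP-D3(BJ)/def2-SVP, in electronic energy in the gas phase, raises the barrier, counted from the reactant at its lowest located minimum, by 4.6 kcal/mol. The other of the pair has a barrier above the reactant at its lowest located minimum, in electronic energy at ωB97X-D/def2-TZVP//B3LYP-D3(BJ)/def2-SVP in the gas phase that comes to 37.4 kcal/mol. For the whole step it has a reaction energy between the separate, relaxed molecules of the two sides, in electronic energy at ωB97X-D/def2-TZVP//B3LYP-D3(BJ)/def2-SVP in the gas phase that comes to -6.3 kcal/mol. Going from B3LYP-D3(BJ)/def2-SVP to ωB97X-D/def2-TZVP//B3LYP-D3(BJ)/def2-SVP, in electronic energy in the gas phase, raises the barrier, counted from the reactant at its lowest located minimum, by 5.3 kcal/mol.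

One more functional remains. On the same structures the climb is a barrier above the reactant at its lowest located minimum, in electronic energy at M06-2X/def2-TZVP//B3LYP-D3(BJ)/def2-SVP in the gas phase that comes to 40.2 kcal/mol. The step as a whole comes to a reaction energy between the separate, relaxed molecules of the two sides, in electronic energy at M06-2X/def2-TZVP//B3LYP-D3(BJ)/def2-SVP in the gas phase that comes to -3.7 kcal/mol. Going from B3LYP-D3(BJ)/def2-SVP to M06-2X/def2-TZVP//B3LYP-D3(BJ)/def2-SVP, in electronic energy in the gas phase, raises the barrier, counted from the reactant at its lowest located minimum, by 8.1 kcal/mol.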